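A: Here is the step as drawn: `c1(ccccc1)[C@H](n1ccc2c1cccc2)[C@@H](O)C[N:6](CC)C.C([CH2:1][Br:5])=C>>C=C[CH2:1][N@+:6](C)(CC)C[C@H](O)[C@H](c1ccccc1)n1ccc2ccccc21.[Br-:5]`. N6 carries an ethyl group, a methyl group and a methylene group. That methylene joins it to a carbon bearing a hydroxyl group, and the next carbon holds a phenyl ring and the nitrogen of an indole ring. C1 is a methylene carbon with Br5 on one side and a vinyl group on the other.

B: Which bonds change between the two sides?

A: N6-C1 forms and C1-Br5 breaks. In the product N6 has four carbon substituents and a formal positive charge, and Br5 is a bromide anion.

B: In kind, the step is a substitution of halide by a tertiary amine.

A: That leaves the open questions. What do the two bonds measure at the transition state, how much bond does each carry there, which partner gives electrons, and how high is the barrier?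

B: Take the lengths on the two sides as reference. What are they?

A: The optimised structures have C1-Br5 of length 1.96 Å at the path's start and N6-C1 measuring 1.52 Å at the end of the path.

B: And at the transition state?

A: The calculation has 1.97 Å for N6-C1 and 2.57 Å for C1-Br5 in the transition structure.

B: How do the three reacting atoms line up in that structure?

A: The computed geometry has an angle N6-C1-Br5 of 163° at the saddle point.

B: Lengths of two different kinds of bond are awkward to compare directly. GFN2-xTB supplied charges and Wiberg bond orders. Which of the two bonds has come further?

A: The saddle point shows N6-C1 with a bond order of 0.36 at the saddle and C1-Br5 with a bond order of 0.43.

B: Which partner gives electrons, the amine side or the bromide side?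

A: In the calculation, the substrate has given up charge at the saddle point, and the allyl bromide has taken up charge at the transition state.

B: Now the energy. How high is the barrier?

A: Both energies and geometries were computed with a neural network potential named OrbMol v2. For the energy, gas-phase electronic energy is meant, measured from the separated molecules, unless noted. This step has a barrier of 20.9 kcal/mol. The path was followed from one initial conformer. The potential approximates ωB97M-V in def2-TZVPD.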